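The step starts from `C/[N:5]=[C:3](\C1CCC1)[N:7]=[N+:9]=[N-:2]>>C[n:5]1[c:3](C2CCC2)[n:7][n:9][n:2]1`. As drawn, the reacting atoms form an open chain around C3: a methyl group sits on N5, N5 is joined to C3 by a double bond, and C3 also bears a cyclobutyl group and N7. From N7 the azide chain runs on through N9, which carries a formal positive charge, to N2, which carries a formal negative charge. The methyl group stays on N5 and the cyclobutyl group stays on C3 on both sides of the arrow. N5-N2 forms, and that new bond closes a ring. In the product this ring has five atoms, N5, C3, N7, N9 and N2, with the two carbon-bearing groups on neighbouring ring atoms. One bond forms here and no bond breaks, while C3-N7 gains double-bond character and C3-N5 and N7-N9 lose some. As drawn, from left to right, this step is an azide-tetrazole ring closure.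

The structures leave the height of this step open. The saddle point and the minima on both sides were optimised at B3LYP-D3(BJ)/def2-SVP, in gas phase, and every other level used here is a single point on those geometries. How high is the barrier at the level of the optimisation? What do B3LYP/6-31G(d), B3LYP-D3(BJ)/6-31G(d) and ωB97X-D/def2-SVP give on the same structures? And by how much does each of these numbers differ from the one at the level of the optimisation?

For all that comes next, barriers are counted from the reactant at its lowest located minimum; unless something else is named they are given in electronic energy, in the gas phase, at B3LYP-D3(BJ)/def2-SVP. In the calculation the step has a barrier of 13.2 kcal/mol in electronic energy above the reactant at its lowest located minimum at B3LYP-D3(BJ)/def2-SVP in the gas phase. The next single point on these structures yields a barrier of 12.1 kcal/mol in electronic energy above the reactant at its lowest located minimum at B3LYP/6-31G(d)//B3LYP-D3(BJ)/def2-SVP in the gas phase. The one after it shows a barrier of 11.5 kcal/mol in electronic energy above the reactant at its lowest located minimum at B3LYP-D3(BJ)/6-31G(d)//B3LYP-D3(BJ)/def2-SVP in the gas phase. The third single point brings a barrier of 14.3 kcal/mol in electronic energy above the reactant at its lowest located minimum at ωB97X-D/def2-SVP//B3LYP-D3(BJ)/def2-SVP in the gas phase.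

Now the reaction energies, with the levels in the same order. For the conversion of the open chain into the ring, the calculation arrives at a reaction energy in electronic energy between the separate, relaxed molecules of the two sides at B3LYP-D3(BJ)/def2-SVP in the gas phase that comes to -17.2 kcal/mol. The first single point supplies a reaction energy in electronic energy between the separate, relaxed molecules of the two sides at B3LYP/6-31G(d)//B3LYP-D3(BJ)/def2-SVP in the gas phase that comes to -19.7 kcal/mol. The second supplies a reaction energy in electronic energy between the separate, relaxed molecules of the two sides at B3LYP-D3(BJ)/6-31G(d)//B3LYP-D3(BJ)/def2-SVP in the gas phase that comes to -20.2 kcal/mol. The third supplies a reaction energy in electronic energy between the separate, relaxed molecules of the two sides at ωB97X-D/def2-SVP//B3LYP-D3(BJ)/def2-SVP in the gas phase that comes to -23.2 kcal/mol.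

How large is each shift of the barrier for this one saddle point? Taking the levels in the same order, set against B3LYP-D3(BJ)/def2-SVP, B3LYP/6-31G(d)//B3LYP-D3(BJ)/def2-SVP lowers the barrier, counted from the reactant at its lowest located minimum, by 1.1 kcal/mol, both in electronic energy in the gas phase. Next, set against B3LYP-D3(BJ)/def2-SVP, B3LYP-D3(BJ)/6-31G(d)//B3LYP-D3(BJ)/def2-SVP lowers the barrier, counted from the reactant at its lowest located minimum, by 1.7 kcal/mol, both in electronic energy in the gas phase. Finally, set against B3LYP-D3(BJ)/def2-SVP, ωB97X-D/def2-SVP//B3LYP-D3(BJ)/def2-SVP raises the barrier, counted from the reactant at its lowest located minimum, by 1.1 kcal/mol, both in electronic energy in the gas phase.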